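`Fc1cccc([C:5]#[N+:8][O-:3])c1.FC(F)(F)[C:9]#[CH:7]>>Fc1cccc(-[c:5]2[n:8][o:3][cH:7][c:9]2C(F)(F)F)c1`

`Fc1cccc([C:5]#[N+:8][O-:3])c1.CCO[C:9]#[CH:7]>>CCO[c:9]1[c:5](-c2cccc(F)c2)[n:8][o:3][cH:7]1`

The two reactions drawn here belong to one class: read from left to right, each is a 1,3-dipolar cycloaddition of a nitrile oxide to an alkyne.

A single group separates the two drawings: the alkyne of the trifluoromethyl member has a trifluoromethyl group on C9, and the alkyne of the ethoxy member has an ethoxy group on that same atom, attached through the ethoxy oxygen. Everything else in the two starting pairs is the same. The nitrile oxide is a chain of three atoms, C5, N8 and O3, with a triple bond between C5 and N8, a positive formal charge on N8 and a negative one on O3. C5 carries a benzene ring with a fluorine in the meta position. Each alkyne is terminal, with a triple bond between C9 and C7 and a hydrogen on C7.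

In both members two new bonds form, C5-C9 and O3-C7, and these join the ends of the nitrile oxide to the ends of the alkyne. No atoms part company in the drawing: the atoms of C5-N8 and of C9-C7 stay joined, and each of those triple bonds is drawn as a ring bond in the product. The changed group stands directly on a reacting atom: C9 is one end of the new bond C5-C9. Each product is an isoxazole, a five-membered ring running O3, N8, C5, C9, C7 and back to O3, with the fluorinated benzene ring on C5, the changed group on C9 and the hydrogen on C7.

The kind of energy and the level stay the same throughout: electronic energy, at B3LYP-D3(BJ)/def2-SVP; a barrier means, for both members, the height above the separated molecules; each structure is the one optimised in the gas phase, with the solvent model added by a single-point calculation; at 1.0 kcal/mol or less a gap counts as too close to call.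

In the gas phase, the trifluoromethyl member has a barrier of 7.2 kcal/mol and the ethoxy member one of 11.2 kcal/mol; the gap is 4.0 kcal/mol, and the lower barrier is the trifluoromethyl member's.

In a conductor-like polarizable continuum model of acetonitrile one finds a barrier of 9.2 kcal/mol for the trifluoromethyl member and of 14.1 kcal/mol for the ethoxy member, a gap of 4.9 kcal/mol with the trifluoromethyl member as the lower.

With the change of medium the trifluoromethyl member's barrier moves by +2.0 kcal/mol and the ethoxy member's by +2.9 kcal/mol: the gap (the ethoxy member's barrier less the trifluoromethyl member's) goes from +4.0 kcal/mol to +4.9 kcal/mol and so moves by 0.9 kcal/mol.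

Among 182 counted pairs that 139 reactions of the class form, a barrier's move has a median size of 2.0 kcal/mol, a gap's move one of 0.3 kcal/mol, and eight of ten gaps move by no more than 0.9 kcal/mol; the order that is called in the gas phase, in 99 pairs, stands in the conductor-like model of acetonitrile in 86, is turned round in none and is too close to call in 13; the count takes in this pair too.

Turning to a further pair of the class, the estimate of the gap in the conductor-like model of acetonitrile is the gap in the gas phase, to within 0.9 kcal/mol in eight cases of ten; a barrier by itself moves by 2.0 kcal/mol in the median, at least twice as far as a gap (0.3 kcal/mol); none of these numbers says how accurate the continuum model is.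

For this pair the gap's move is 0.9 kcal/mol: within the 0.9 kcal/mol that covers eight cases of ten; the order of the two holds, with the trifluoromethyl member the lower in the gas phase as in the conductor-like model of acetonitrile.

How often such an estimate holds was counted on some computed cases of the class; for further cases it may hold less often.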